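How far have the two new carbon-carbon bonds come at the top of the path, and what does the climb there cost? The structures have to be read before that can be asked of any calculation. The reaction runs `[CH:9]#[N+:4][CH2-:7].C/[CH:6]=[CH:1]\OC(F)(F)F>>C[C@@H:6]1[CH2:7][N:4]=[CH:9][C@@H:1]1OC(F)(F)F`. The step drawn here, read from left to right, is a 1,3-dipolar cycloaddition of a nitrile ylide to an alkene. To name the players, partner A is `[CH:9]#[N+:4][CH2-:7]`, which bears N4, C7 and C9, and partner B is `C/[CH:6]=[CH:1]\OC(F)(F)F`, which bears C1 and C6.

In partner A, C9 is the terminal carbon, triply bonded to N4, which carries the positive formal charge, while C7 is the methylene end with the negative one. In partner B, C1 bears the trifluoromethoxy group and C6 the methyl group. C9-C1 forms and C7-C6 forms, C1-C6 drops to a single bond, and N4-C9 drops from a triple to a double bond. The product is a five-membered ring.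

What has to be known at the saddle point? Distances come next. The optimised structure has 2.42 Å for C9-C1 and 2.41 Å for C7-C6 at the transition state. The path ends with C9-C1 measuring 1.52 Å at the product end of the path and C7-C6 measuring 1.55 Å.

Distances leave progress open, and by bond order is meant the Wiberg bond order in the IAO basis, by charge the IAO charge, at B3LYP-D3(BJ)/def2-SVP. Which new bond has come further? The saddle point has C9-C1 with a bond order of 0.25 at the transition state and C7-C6 with a bond order of 0.26, and C7-C6 and C9-C1 are about equally far along at the transition state. What of the bonds already present? The same structure has C1-C6 with a bond order of 1.61 at the transition state and N4-C7 with a bond order of 1.45. Where does this point lie between the two ends? In the calculation, the two forming bonds have made 26% of their change in bond order on average, and the transition state is early.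

Energies need a convention: unless something else is named, barriers are counted from the separated molecules and given in free energy (harmonic, 1 atm), in the gas phase, at M06-2X/def2-TZVP//B3LYP-D3(BJ)/def2-SVP. Which partner gives electrons? At the saddle point, partner A has given up 0.09 e of charge at the transition state, and partner B has taken up 0.09 e of charge at the transition state. The frontier orbitals belong beside that: the gap from the HOMO of partner B to the LUMO of partner A at B3LYP-D3(BJ)/def2-SVP, 6.6 eV, is larger than the gap from the HOMO of partner A to the LUMO of partner B at B3LYP-D3(BJ)/def2-SVP, 5.9 eV.

How high is the step? The climb comes out as a barrier of 23.5 kcal/mol at M06-2X/def2-TZVP//B3LYP-D3(BJ)/def2-SVP in the gas phase, in free energy (harmonic, 1 atm), above the separated molecules. What does bending each partner into shape cost, and what comes back from their contact? In the calculation, the 12.5 kcal/mol of electronic energy to distort partner A, the 7.4 kcal/mol of electronic energy to distort partner B and the electronic interaction energy of -13.6 kcal/mol between them add up to the barrier of 6.3 kcal/mol in electronic energy above the separated molecules at B3LYP-D3(BJ)/def2-SVP in the gas phase.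

Where does the step end? The two sides are separated by a reaction energy of -51.0 kcal/mol at M06-2X/def2-TZVP//B3LYP-D3(BJ)/def2-SVP in the gas phase, in free energy (harmonic, 1 atm), between the separate, relaxed molecules of the two sides.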